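Faced with a diazoketone, the forecaster thought of a Wolff rearrangement. The reactant as drawn is `C[C@@H:4](c1ccoc1)[C:3](=O)[CH:7]=[N+:6]=[N-:8]`. C3 is the carbonyl carbon and is joined to C4 and to C7. C7 carries the diazo group through N6, with N8 at the far end of that group. C4 bears a methyl group, a hydrogen and a furan ring. The two sides of the step show what has to happen: C4-C7 forms, C4-C3 and C7-N6 break, and C3-C7 rises to a double bond in the ketene, with dinitrogen leaving as the second product.

The forecaster reasoned that the release of dinitrogen would drive the step. It reasoned that the oxygen kept by C3 could donate lone-pair density toward C7 as the nitrogen departed. The forecaster argued that an electron-rich furan ring on C4 should ease the migration and lower the barrier somewhat against a simple primary alkyl group. It assumed that the lowest reactant minimum would lie close to the reactive arrangement, with little conformational penalty to pay. The forecaster inferred a value for the barrier from these considerations. For the geometry, it expected the loss of nitrogen to dominate the transition state, with the carbon migration lagging. The forecaster pictured C4-C3 as moderately stretched and C4-C7 as still long. The forecaster concluded that the transition state would be early, since the migration would be incomplete there and the geometry would still look like the diazoketone.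

What stands at the top of the path in the calculation? The optimised saddle point has a single imaginary frequency of 323i cm-1, and the path has a single stage. For the bond that the migrating carbon abandons, the path runs from C4-C3 at 1.53 Å at the reactant end of the path to C4-C3 at 1.62 Å at the transition state. The forecast of 1.68 Å for C4-C3 was 0.06 Å too long, which counts as a hit. The new bond ends the path as C4-C7 at 1.52 Å at the product end of the path, and the saddle point has C4-C7 at 2.25 Å at the transition state. Regarding that distance, the forecast of 2.05 Å for C4-C7 was 0.20 Å too short. The link to the diazo group runs from C7-N6 at 1.31 Å at the reactant end of the path to C7-N6 at 2.09 Å at the transition state.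

How far has each bond travelled by then? The bond orders are of Wiberg's kind, in the IAO basis and the charges are IAO charges, at B3LYP-D3(BJ)/def2-SVP. The saddle point has a bond order of 0.27 for C7-N6 at the transition state, a bond order of 0.75 for C4-C3 and a bond order of 0.16 for C4-C7. Two further bonds change their order on the way, and the calculation has a bond order of 1.41 for C3-C7 and a bond order of 2.90 for N6-N8. On the scale of progress, C7-N6 has covered 80% of the way to its product bond order, C4-C3 has covered 20% of the way to its product bond order and C4-C7 has covered 16% of the way to its product bond order. On average the three forming and breaking bonds stand at 39% of their change in bond order. At the transition state, C7-N6 is further along than C4-C3, and at the transition state, C7-N6 is further along than C4-C7. The motion across the saddle point tells of the same bonds: of the stretching of the three forming and breaking bonds in the imaginary mode, C7-N6 makes up 79%, and of the stretching of the three forming and breaking bonds in the imaginary mode, C4-C7 makes up 17%. At the nitrogen attached to C7, N6 carries a charge of 0.26 e on N6 at the reactant end of the path, and the saddle point has a charge of 0.04 e on N6 at the transition state. On the position of the saddle point, the blind forecast that the transition state would be early holds: the saddle point is early.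

How high is the step, and what does it release? The level is ωB97M-V/def2-TZVP//B3LYP-D3(BJ)/def2-SVP in the gas phase and the energies are given in free energy (harmonic, 1 M), unless something else is named; a barrier is counted from the reactant at its lowest located minimum. Between the two sides the calculation finds a reaction energy of -42.5 kcal/mol in free energy (harmonic, 1 M) between the separate, relaxed molecules of the two sides at ωB97M-V/def2-TZVP//B3LYP-D3(BJ)/def2-SVP in the gas phase. The barrier comes next. Going from the gas phase to the SMD (solvation model based on density) continuum model of acetonitrile at B3LYP-D3(BJ)/def2-SVP, in electronic energy, moves the barrier, counted from the reactant at its lowest located minimum, by 0.5 kcal/mol, which counts as about the same. Going from the gas phase to the SMD (solvation model based on density) continuum model of toluene at B3LYP-D3(BJ)/def2-SVP, in electronic energy, moves the barrier, counted from the reactant at its lowest located minimum, by 0.9 kcal/mol, which counts as about the same. The remaining question is the height itself across the methods applied. On the geometries optimised at B3LYP-D3(BJ)/def2-SVP, the saddle point's and those of the minima on both sides, the barrier in free energy (harmonic, 1 M) above the reactant at its lowest located minimum in the gas phase comes to 39.3 kcal/mol at B3LYP-D3(BJ)/def2-SVP, 34.5 kcal/mol at B3LYP-D3(BJ)/def2-TZVP, 36.9 kcal/mol at M06-2X/6-31G(d), 44.3 kcal/mol at PBE0-D3(BJ)/def2-SVP and 31.3 kcal/mol at ωB97M-V/def2-TZVP. The blind forecast of 27.0 kcal/mol for the barrier in free energy (harmonic, 1 M) above the reactant at its lowest located minimum at ωB97M-V/def2-TZVP//B3LYP-D3(BJ)/def2-SVP in the gas phase was 4.3 kcal/mol too low.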